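Take the ring on the left of this reaction: `F[c:10]1[n:6][n:2][cH:3][n:9][n:8]1.[CH:1]#[CH:5]>>F[C@:10]12[N:6]=[N:2][C@H:3]([N:9]=[N:8]1)[CH:5]=[CH:1]2`. You can see that C10 carries the fluorine and C3 carries a hydrogen. Each of these two carbons sits between ring nitrogens: N6 and N8 flank C10, while N2 and N9 flank C3. The other partner is plain acetylene, with one hydrogen on each of C1 and C5. The step drawn here, read from left to right, is a Diels-Alder reaction of an azine with an alkyne. Two bonds form, C10-C1 and C3-C5. In the product as drawn, N6-N2, N8-N9 and C1-C5 are all double bonds.

What would you predict from the drawing alone? One would expect the ring with its four nitrogens to be the electron acceptor and the triple bond to be the donor. The forecaster thought that the fluorine on C10 should help the barrier. It also expected the barrier to go up because acetylene would be a weaker donor than an alkene and its carbons would have to bend. The forecaster reasoned that the fluorine would also set C10 apart from C3. It expected the unsubstituted carbon C3 to engage acetylene first, so that C3-C5 would change before C10-C1. The forecaster assumed a single transition state with no intermediate, and it concluded that the path would run in one stage. The forecaster judged the step to be clearly exothermic, since two strong new bonds would replace two pi bonds. It reasoned that the transition state should not be late, and it concluded that the transition state would be central.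

Now let us walk along the path. What follows is electronic energy at B3LYP-D3(BJ)/def2-SVP in the gas phase, with each barrier counted from the complex of the two partners, wherever nothing else is named. The bond orders are of Wiberg's kind, in the IAO basis.

Where does the transition state lie? The transition state comes at 42% of the stretch of the path in which the bonds change. The blind forecast that the transition state would be central does not hold: judged by how far the bond changes have come at the transition state, 31% on average (under 40% early, over 60% late), the transition state is early; the per cent of the stretch says where it lies on the way, which is another measure.

What about the two forming bonds at that point? At the transition state, C3-C5 and C10-C1 are about equally far along.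

How high is the barrier? One answer is a barrier of 21.1 kcal/mol above the complex of the two partners, in electronic energy at ωB97M-V/def2-TZVP//B3LYP-D3(BJ)/def2-SVP in the gas phase. The energies of the path itself give a barrier of 18.4 kcal/mol above the complex of the two partners, in electronic energy at B3LYP-D3(BJ)/def2-SVP in the gas phase. The blind forecast of 22.0 kcal/mol for the barrier in electronic energy above the complex of the two partners at B3LYP-D3(BJ)/def2-SVP in the gas phase lies 3.6 kcal/mol over the calculated value.

Now look at C10-C1 and C3-C5 on the far side of the transition state. 49% into the stretch of the path in which the bonds change, the electronic energy at B3LYP-D3(BJ)/def2-SVP in the gas phase stands at 17.5 kcal/mol above the complex of the two partners; C10-C1 is 2.08 Å long (bond order 0.41), C3-C5 is 2.10 Å long (0.42).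

Do these two bonds change together or one after the other? The blind forecast that C3-C5 would change before C10-C1 along the path does not hold: along the path C3-C5 and C10-C1 change together. The forecast that the path would run in one stage holds: the path runs in one stage.

Look once more at C10-C1 and C3-C5, this time close to the end of the stretch. 99% into the stretch of the path in which the bonds change, the electronic energy at B3LYP-D3(BJ)/def2-SVP in the gas phase stands at 32.8 kcal/mol below the complex of the two partners; C10-C1 is 1.57 Å long (bond order 0.96), C3-C5 is 1.57 Å long (0.98). At 99% of that stretch the path is not yet at its end: the energy there lies 3.8 kcal/mol above the minimum at the product end of the path. The calculation gives a reaction energy of -36.6 kcal/mol between the minima at the two ends of the path, in electronic energy at B3LYP-D3(BJ)/def2-SVP in the gas phase.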